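The forecaster could see the structures, the bonds that change, the level and the medium. It could see no number of the calculation. I stand where it stood and read the drawing before anything else.

The step is `COC(=O)[C:7]1=[CH:3][C@@H:9]2[O:2][C:8](=O)[C@H:11]1[CH:1]=[C:10]2C>>COC(=O)[c:7]1[cH:3][cH:9][c:10](C)[cH:1][cH:11]1.O=[C:8]=[O:2]`.

The step drawn here, read from left to right, is a retro-Diels-Alder loss of carbon dioxide from the bicyclic adduct of a 2-pyrone and an alkyne.

I read the left side. A six-membered carbon ring holds C7, C3, C9, C10, C1 and C11. C7 carries the ester group and is double-bonded to C3. C10 carries the methyl group and is double-bonded to C1. C3 and C1 each carry one hydrogen. C9 and C11 are the bridgeheads, and each of them carries one hydrogen as well, so the ring keeps all its hydrogens on the way out. A two-atom bridge spans the bridgeheads: O2 sits on C9, and the carbonyl carbon C8 sits on C11. O2 is also bonded to C8. Now the right side. The bridge has left as carbon dioxide. The six ring carbons now form a benzene ring, with the ester group and the methyl group para to each other. Two bonds break: C11-C8 and C9-O2. I commit to that reading and move on.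

Now the forecaster's line. It reasoned that breaking C11-C8 would leave delocalized charge on C11. It argued that C11 could carry that charge well through C1 toward C10. The forecaster thought that C9-O2 would be shorter and stiffer to begin with. It concluded that C11-C8 would stretch considerably more than C9-O2 at the transition state. The forecaster reasoned that the ester group on C7 would lower the barrier somewhat, and that the methyl group on C10 would help at the other end. It judged that neither effect would be large. The forecaster inferred its barrier from the intrinsic height for a bridged lactone of this type. It pictured a balanced fragmentation, and it concluded that the transition state would be central.

Now the calculation, one item at a time. I begin with the carbon-carbon bond. I start from C11-C8 at 1.55 Å at the reactant end of the path. The computed path then reaches C11-C8 at 1.75 Å at the transition state. The forecast of 2.25 Å for C11-C8 came out 0.50 Å too long.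

The carbon-oxygen bond comes next. Here I start from C9-O2 at 1.46 Å at the reactant end of the path. The optimised structure then has C9-O2 at 1.93 Å at the transition state. The forecast of 2.02 Å for C9-O2 came out 0.09 Å too long, which counts as a hit.

A length is one measure of progress. I want a second one. Bond orders are Wiberg bond orders in the IAO basis and charges are IAO charges, at B3LYP-D3(BJ)/def2-SVP. The bond order of C11-C8 at the transition state, 0.65, is larger than that of C9-O2, 0.45. Two of the ring bonds drawn single carry a bond order of 1.08 for C11-C7 at the transition state and a bond order of 1.10 for C11-C1. The other two carry a bond order of 1.18 for C3-C9 and a bond order of 1.14 for C9-C10. The two drawn double carry a bond order of 1.63 for C7-C3 and a bond order of 1.67 for C1-C10. Inside the leaving fragment I find a bond order of 1.40 for O2-C8.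

Now I put those orders on a scale from start to end. C11-C8 stands at 29% of its change in bond order, and C9-O2 stands at 50% of its change in bond order. The two breaking bonds have made 39% of their change in bond order on average. The path also has a synchronicity of 0.73 at the transition state. The blind forecast that the transition state would be central does not hold: this is an early transition state. At the transition state, C9-O2 is further along than C11-C8. Along the path the bonds change in one stage.

The last question is height, and height needs a convention. The level is M06-2X/def2-TZVP//B3LYP-D3(BJ)/def2-SVP in the gas phase and the energies are given in free energy (harmonic, 1 M), unless something else is named; a barrier is counted from the reactant at its lowest located minimum. I take the two sides of the step before the climb between them: the calculation gives a reaction energy in free energy (harmonic, 1 M) between the separate, relaxed molecules of the two sides at M06-2X/def2-TZVP//B3LYP-D3(BJ)/def2-SVP in the gas phase that comes to -58.9 kcal/mol.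

Next the medium. Going from the gas phase to the SMD (solvation model based on density) continuum model of acetonitrile at B3LYP-D3(BJ)/def2-SVP, in electronic energy, moves the barrier, counted from the reactant at its lowest located minimum, by 0.5 kcal/mol, which counts as about the same. Going from the gas phase to the SMD (solvation model based on density) continuum model of toluene at B3LYP-D3(BJ)/def2-SVP, in electronic energy, moves the barrier, counted from the reactant at its lowest located minimum, by 0.3 kcal/mol, which counts as about the same.

Now the climb itself, method by method, ending on the one I set as the convention. The barrier in free energy (harmonic, 1 M) above the reactant at its lowest located minimum in the gas phase, always with the saddle point and the minima on both sides as optimised at B3LYP-D3(BJ)/def2-SVP, comes to 13.7 kcal/mol at B3LYP-D3(BJ)/def2-SVP, 13.5 kcal/mol at B3LYP/6-31G(d), 20.2 kcal/mol at M06-2X/6-31G(d), 17.7 kcal/mol at ωB97X-D/def2-TZVP and 19.4 kcal/mol at M06-2X/def2-TZVP. The blind forecast of 25.0 kcal/mol for the barrier in free energy (harmonic, 1 M) above the reactant at its lowest located minimum at M06-2X/def2-TZVP//B3LYP-D3(BJ)/def2-SVP in the gas phase came out 5.6 kcal/mol too high.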